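`C1CO[B:7]([CH2:9][C:5]#[CH:3])O1.CC[CH:8]=[O:4]`

Two bonds have to form and one has to break: C3-C8 forms, B7-O4 forms and C9-B7 breaks, in the step `C1CO[B:7]([CH2:9][C:5]#[CH:3])O1.CC[CH:8]=[O:4]>>CC[C@H:8]([CH:3]=[C:5]=[CH2:9])[O:4][B:7]1OCCO1`. As drawn, from left to right, this step is a propargylboration of an aldehyde, in which the far end of the triple bond takes the carbonyl carbon over a ring of six. In `[CH:3]#[C:5][CH2:9][B:7]1OCCO1` the boron atom B7 stands in a five-membered ring with two oxygen atoms and two carbon atoms, and its remaining substituent is the methylene carbon C9. C9 is joined to C5, and C5 is triple-bonded to the terminal carbon C3. In `CC[CH:8]=[O:4]` the carbonyl carbon C8 carries an ethyl group and a hydrogen and is double-bonded to O4. In the drawn product `[CH2:9]=[C:5]=[CH:3][C@@H:8](CC)[O:4][B:7]1OCCO1`, C8 carries O4, C3 and the ethyl group, and B7 is bonded to O4, still within its five-membered ring. In the same drawing C3-C5 is a double bond, C5-C9 rises to a double bond and O4-C8 drops to a single bond. C3 bears one hydrogen on both sides of the arrow, and C9 bears two. The drawing leaves open where the transition state lies, how high it stands and how the bonds at B7 are spaced along the path.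

For what is computed below, unless something else is named, barriers are counted from the complex of the two partners and given in electronic energy, in the gas phase, at B3LYP-D3(BJ)/def2-SVP, and the bond orders are of Wiberg's kind, in the IAO basis. Look at B7 and O4, and at C3 and C8: 1% into the stretch of the path in which the bonds change, the electronic energy at B3LYP-D3(BJ)/def2-SVP in the gas phase stands at 2.4 kcal/mol above the complex of the two partners; C3-C8 is 3.15 Å long (bond order 0.01), B7-O4 is 2.14 Å long (0.20), C9-B7 is 1.59 Å long (0.91).

Where does the transition state lie? The transition state is reached at 61% of the stretch of the path in which the bonds change. At the transition state the three forming and breaking bonds stand, on average, at 42% of their change in bond order; under 40% counts as early and over 60% as late, so it is central; the per cent of the stretch measures something else, the place on the way. How high does the path stand there? The climb comes to a 10.4 kcal/mol barrier in electronic energy above the complex of the two partners at B3LYP-D3(BJ)/def2-SVP in the gas phase. Beside it stands a 12.8 kcal/mol barrier in electronic energy above the complex of the two partners at ωB97M-V/def2-TZVP//B3LYP-D3(BJ)/def2-SVP in the gas phase.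

Which bond stands furthest along at the transition state? At the transition state, C3-C8 is less advanced than B7-O4, and at the transition state, C9-B7 is less advanced than B7-O4. At the transition state, C3-C8 and C9-B7 are about equally far along. Do B7-O4 and C9-B7 change together or one after the other? Along the path C9-B7 lags behind B7-O4. In the calculation, B7-O4 has made half of its change by 46% of the stretch of the path in which the bonds change, and C9-B7 has made half of its change by 72% of that stretch. On the carbon side, C3-C8 has made half of its change by 69% of that stretch. The path runs in one stage.

The next bonds to look at are C3-C8 and C9-B7. 75% into the stretch of the path in which the bonds change, the electronic energy at B3LYP-D3(BJ)/def2-SVP in the gas phase stands at 3.5 kcal/mol above the complex of the two partners; C3-C8 is 1.85 Å long (bond order 0.67), B7-O4 is 1.44 Å long (0.90), C9-B7 is 1.92 Å long (0.40). At 75% of that stretch the path is not yet at its end: the energy there lies 38.6 kcal/mol above the minimum at the product end of the path. For the whole step, the calculation gives a reaction energy of -35.1 kcal/mol in electronic energy between the minima at the two ends of the path at B3LYP-D3(BJ)/def2-SVP in the gas phase.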